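`C[C@@:8]1([CH:5]=O)[CH:3]=[CH:9][CH:1]=[C:2]1C1CCCC1>>C[C:8]1=[CH:3][CH:9]=[CH:1][C@:2]1(C1CCCC1)[CH:5]=O`

`C[C@:8]1([CH:5]=O)[CH:3]=[CH:9][CH:1]=[C:2]1c1ccc([N+](=O)[O-])cc1>>C[C:8]1=[CH:3][CH:9]=[CH:1][C@@:2]1(c1ccc([N+](=O)[O-])cc1)[CH:5]=O`

One class holds both reactions shown: taken from left to right as drawn, either one is a [1,5]-sigmatropic shift of an acyl group around a cyclopentadiene ring.

The cyclopentyl member and the 4-nitrophenyl member share one five-membered carbon ring, which bears a methyl group and a formyl group on both sides of the arrow. On the left-hand side of either reaction, C8 is the saturated ring atom: it holds the methyl group and the formyl group, whose carbon is C5, and the ring's double bonds are C3-C9 and C1-C2. On the right-hand side, C2 is the saturated ring atom, and the formyl group stands on it. In both reactions the right-hand side has a new bond C5-C2, and C5-C8 is lost. Around the ring, C8-C3 rises to a double bond and C1-C9 rises to a double bond, while C2-C1 drops to a single bond and C9-C3 drops to a single bond. The one changed group is the substituent on C2. In the cyclopentyl member it is a cyclopentyl ring, attached through one of its saturated carbons; in the 4-nitrophenyl member it is a benzene ring with a nitro group para to the point of attachment. On both sides of each reaction this group is bonded directly to C2, an atom whose bonds change, and on the left-hand side C2 is the ring neighbour of C8, the atom that holds C5.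

The reaction energies compared are electronic ones, from the single level B3LYP-D3(BJ)/def2-SVP; either member's reaction energy is a difference between the reactant and the product, each at its lowest located minimum: right-hand side less left-hand side; lower means more negative or less positive, and a lower member is named only where the two differ by more than 1.0 kcal/mol; the four numbers rest on the structures optimised in the gas phase.

In the gas phase the cyclopentyl member shows a reaction energy of -0.9 kcal/mol, the 4-nitrophenyl member one of 4.9 kcal/mol: a difference of 5.8 kcal/mol, and the cyclopentyl member lies lower.

In a conductor-like polarizable continuum model of toluene, -0.9 kcal/mol is computed as the reaction energy of the cyclopentyl member, 5.1 kcal/mol as that of the 4-nitrophenyl member; the cyclopentyl member's reaction energy is the lower of the two, by 6.0 kcal/mol.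

On paper, the 4-nitrophenyl member's reaction forwards and the cyclopentyl member's backwards add up to an exchange, whose energy is the 4-nitrophenyl member's reaction energy less the cyclopentyl member's.

Putting the conductor-like model of toluene in place of the gas phase shifts the cyclopentyl member's reaction energy by 0.0 kcal/mol and the 4-nitrophenyl member's by +0.2 kcal/mol; the difference was +5.8 kcal/mol and becomes +6.0 kcal/mol: a change of 0.2 kcal/mol.

For this class the count runs over 126 pairs, which draw on 121 reactions: this change of medium shifts a reaction energy by 0.2 kcal/mol and the difference within a pair by 0.1 kcal/mol, median sizes; in eight pairs out of ten the difference changes by at most 0.3 kcal/mol; ranking is possible in the gas phase for 60 pairs: in the conductor-like model of toluene the ranking comes out the same in 56, opposite in none, too close to call in 4; that count includes this pair.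

On a further pair from this class, the difference in the gas phase is kept as the estimate in the conductor-like model of toluene, with 0.3 kcal/mol either way covering eight cases out of ten; in 56 of the 60 ranked pairs the lower member stays the same; for a single reaction energy the median shift is 0.2 kcal/mol, two times the difference's 0.1 kcal/mol or more; whether the continuum model is right in itself, these counts do not say.

Held against that rule, this pair's difference changes by 0.2 kcal/mol, within the rule's 0.3 kcal/mol; and the cyclopentyl member keeps the lower reaction energy from the gas phase to the conductor-like model of toluene.

How often such an estimate holds was counted on some computed cases of the class; for further cases it may hold less often.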